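`[H]/N=[C:1](\C)[C:6](N)(NC)[C-:8]=[NH2+:9]`

C8-C1 has to form and C6-C1 has to break in the rearrangement `[H]/N=[C:1](\C)[C:6](N)(NC)[C-:8]=[NH2+:9]>>[H]/N=[C:1](C)/[C:8]([NH2:9])=[C:6](/N)NC`. In the reactant, C1 is the imine carbon: it bears a methyl group, carries its double bond to nitrogen, and is joined by a single bond to C6. C6 is a saturated carbon with four single bonds, to C1, to C8, to an amino group and to a methylamino group. C8 has two neighbours, C6 and N9; the drawing puts a formal negative charge on C8 and a formal positive charge on N9, which bears two hydrogens. In the product, C1 is joined to C8, and both formal charges are gone. C8-N9 drops to a single bond, so N9 becomes an amino group on C8. C6-C8 rises to a double bond, and C6 keeps its amino and methylamino groups. The imine group thus moves from one carbon to the neighbouring one, and these two carbons end up joined by a double bond.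

Where along the path does the transition state lie, and how high is it? What lengths do C8-C1 and C6-C1 have there? Do these two bonds change together or one after the other?

In what follows, energies are given in electronic energy at B3LYP-D3(BJ)/def2-SVP in the gas phase, unless something else is named, and a barrier is counted from the minimum at the reactant end of the path. Throughout, the charges are IAO charges and the bond orders are of Wiberg's kind, in the IAO basis.

Take the saddle point of the path, where C1, C6 and C8 form a ring of three atoms and C8-N9 lies outside it. In the calculation, the transition state lies at 30% of the stretch of the path in which the bonds change, and judged by how far the bond changes have come, the transition state is central. The same saddle point carries a 22.2 kcal/mol barrier in electronic energy above the minimum at the reactant end of the path at B3LYP-D3(BJ)/def2-SVP in the gas phase, alongside a 25.8 kcal/mol barrier in electronic energy above the minimum at the reactant end of the path at ωB97M-V/def2-TZVP//B3LYP-D3(BJ)/def2-SVP in the gas phase. The contacts to look at are those of C1 in that ring. 30% into the stretch of the path in which the bonds change, the electronic energy at B3LYP-D3(BJ)/def2-SVP in the gas phase stands at 22.2 kcal/mol above the minimum at the reactant end of the path; C8-C1 is 1.75 Å long (bond order 0.58), C6-C1 is 1.76 Å long (0.56). For the question of how the two bonds change, along the path the bonds change in one stage. C8-C1 reaches half of its change at 29% of the stretch of the path in which the bonds change, and C6-C1 reaches half of its change at 34% of that stretch.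

Past the saddle point, attention goes to C8-C1 as the new bond and to C6-C1 as the bond being lost. 51% into the stretch of the path in which the bonds change, the electronic energy at B3LYP-D3(BJ)/def2-SVP in the gas phase stands at 12.5 kcal/mol above the minimum at the reactant end of the path; C8-C1 is 1.54 Å long (bond order 0.95), C6-C1 is 2.03 Å long (0.20). The same two bonds, and the energy against the reactant minimum, are what to look at next. 99% into that stretch the energy stands at -5.7 kcal/mol; C8-C1 is 1.49 Å long (bond order 1.03), C6-C1 is 2.31 Å long (0.06). The point at 99% of that stretch is not the path's end: its energy stands 33.5 kcal/mol above the minimum at the product end of the path. The calculation gives a reaction energy of -39.2 kcal/mol in electronic energy between the minima at the two ends of the path at B3LYP-D3(BJ)/def2-SVP in the gas phase.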